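`C[c:9]1[n:7][cH:11][cH:5][n:10][n:4]1.CC/[CH:3]=[CH:8]/C=O>>CC[C@H:3]1[C@:9]2(C)[N:7]=[CH:11][C@@H:5]([N:10]=[N:4]2)[C@@H:8]1C=O`

`C[c:9]1[n:7][cH:11][cH:5][n:10][n:4]1.O=C/[CH:8]=[CH:3]/C(F)(F)F>>C[C@@:9]12[N:7]=[CH:11][C@@H:5]([N:10]=[N:4]1)[C@H:8](C=O)[C@H:3]2C(F)(F)F`

The two reactions shown share their class: either one, taken from left to right as drawn, is a Diels-Alder reaction of an azine with an alkene or allene.

The single change is the group on C3: the ethyl member carries an ethyl group there, the trifluoromethyl member a trifluoromethyl group. On the left-hand side of each reaction stand two separate molecules. One is an azine, a six-membered ring of C9, N7, C11, C5, N10 and N4 with a methyl group on C9. The other is an alkene with the double bond C3-C8, which bears the changed group on C3 and a formyl group on C8. On the right-hand side of each reaction stands one bicyclic molecule, with C9 and C5 as its bridgeheads and three two-atom bridges between them: N7-C11, N4-N10 and C3-C8. Two bonds are new on the right-hand side, C9-C3 and C5-C8, and each joins a carbon atom of the azine to a carbon atom of the alkene. No pair of bonded atoms comes apart. What is gone is multiple bonding: C3-C8 drops to a single bond, and so do C9-N4, C9-N7, N10-C5 and C11-C5. N7-C11 rises to a double bond, and N4-N10 rises to a double bond. The changed group stands directly on C3 on both sides, and C3 is an atom whose bonds change. On the right-hand side, C3 is bonded to C9, the bridgehead with the methyl group.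

For both members the reaction energy is taken between the separate, relaxed molecules of the two sides, right-hand side less left-hand side; in the solvent model no structure is relaxed again: reactants and products stand as optimised in the gas phase; a difference of 1.0 kcal/mol or less is too close to call; above that, the lower reaction energy is the more negative or less positive one; only the medium changes; the reaction energies stay electronic and at B3LYP-D3(BJ)/def2-SVP.

In the gas phase, -8.6 kcal/mol is computed as the reaction energy of the ethyl member, -13.1 kcal/mol as that of the trifluoromethyl member; the trifluoromethyl member's reaction energy is the lower of the two, by 4.5 kcal/mol.

The ethyl member has a reaction energy of -7.4 kcal/mol in a conductor-like polarizable continuum model of toluene, the trifluoromethyl member one of -11.9 kcal/mol; the difference comes to 4.5 kcal/mol, and the lower value belongs to the trifluoromethyl member.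

The difference, the trifluoromethyl member's reaction energy less the ethyl member's, is itself a reaction energy: that of a formal exchange, the trifluoromethyl member's reaction run forwards and the ethyl member's run backwards.

The ethyl member's reaction energy shifts by +1.2 kcal/mol between the gas phase and the conductor-like model of toluene; the trifluoromethyl member's shifts by +1.2 kcal/mol: the difference stays at -4.5 kcal/mol, the same to the tenth.

The count for this class covers 319 pairs built from 277 reactions: this change of medium shifts a reaction energy by 0.9 kcal/mol and the difference within a pair by 0.4 kcal/mol, median sizes; in eight pairs out of ten the difference changes by at most 0.7 kcal/mol; ranking is possible in the gas phase for 233 pairs: in the conductor-like model of toluene the ranking comes out the same in 217, opposite in none, too close to call in 16; the pairs counted for the class include this pair.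

Looking ahead to the next pair of this class, estimate the difference in the conductor-like model of toluene by the one in the gas phase; eight times out of ten the two lie within 0.7 kcal/mol; the ranking is kept in 217 of 233 ranked pairs; one reaction energy alone shifts by 0.9 kcal/mol in the median, at least double the 0.4 kcal/mol of a difference; what is measured is the change of medium, not the error of the continuum model.

The rule holds exactly here: the difference is the same to the tenth at both settings; in the gas phase as in the conductor-like model of toluene, the lower reaction energy belongs to the trifluoromethyl member.

How often such an estimate holds was counted on some computed cases of the class; for further cases it may hold less often.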